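Take this step with me, and keep the drawing in front of you: `C[C@@:7]1(c2cccc(Cl)c2)[CH:2]=[CH:6][O:4]1>>C/[C:7](c1cccc(Cl)c1)=[CH:2]/[CH:6]=[O:4]`. Which bonds have to be made and broken? O4-C7 breaks. O4-C6 rises to a double bond, C2-C7 rises to a double bond, and C6-C2 drops to a single bond. Look at the left side: the ring as drawn has four atoms, C7, C2, C6 and O4, and C7 carries a methyl group and a chlorophenyl group. And the right side? It is an open chain, with C7 double-bonded to C2 and C6 double-bonded to O4. The step drawn here, read from left to right, is a four-electron ring opening of a 2H-oxete.

The saddle point and the minima on both sides were optimised at B3LYP-D3(BJ)/def2-SVP, and every other level you meet today is a single point on those geometries. So you have two questions to keep open. How high is the barrier at each level? And how far does each of those numbers stand from the one at the geometry's own level?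

What follows is electronic energy at B3LYP-D3(BJ)/def2-SVP in the gas phase wherever nothing else is named, with each barrier counted from the reactant at its lowest located minimum. Begin with the geometry's own level: the ring opening has a barrier in electronic energy above the reactant at its lowest located minimum at B3LYP-D3(BJ)/def2-SVP in the gas phase that comes to 21.9 kcal/mol. Swap the basis set and you get a barrier in electronic energy above the reactant at its lowest located minimum at B3LYP-D3(BJ)/6-31G(d)//B3LYP-D3(BJ)/def2-SVP in the gas phase that comes to 20.9 kcal/mol. Now take another functional, and the same saddle point has a barrier in electronic energy above the reactant at its lowest located minimum at ωB97X-D/def2-SVP//B3LYP-D3(BJ)/def2-SVP in the gas phase that comes to 28.3 kcal/mol. Keep that name and change its basis set, and you read a barrier in electronic energy above the reactant at its lowest located minimum at ωB97X-D/6-311+G(d,p)//B3LYP-D3(BJ)/def2-SVP in the gas phase that comes to 25.8 kcal/mol. The last name on our list brings a barrier in electronic energy above the reactant at its lowest located minimum at M06-2X/def2-TZVP//B3LYP-D3(BJ)/def2-SVP in the gas phase that comes to 29.3 kcal/mol.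

What about the two ends of the step, the ring and the open chain? Here the geometry's own level has a reaction energy of -28.3 kcal/mol in electronic energy between the separate, relaxed molecules of the two sides at B3LYP-D3(BJ)/def2-SVP in the gas phase. The swapped basis set brings a reaction energy of -29.2 kcal/mol in electronic energy between the separate, relaxed molecules of the two sides at B3LYP-D3(BJ)/6-31G(d)//B3LYP-D3(BJ)/def2-SVP in the gas phase. Next you have a reaction energy of -24.0 kcal/mol in electronic energy between the separate, relaxed molecules of the two sides at ωB97X-D/def2-SVP//B3LYP-D3(BJ)/def2-SVP in the gas phase, and then a reaction energy of -26.4 kcal/mol in electronic energy between the separate, relaxed molecules of the two sides at ωB97X-D/6-311+G(d,p)//B3LYP-D3(BJ)/def2-SVP in the gas phase. The list closes with a reaction energy of -24.5 kcal/mol in electronic energy between the separate, relaxed molecules of the two sides at M06-2X/def2-TZVP//B3LYP-D3(BJ)/def2-SVP in the gas phase.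

Now back to the barrier, and to the second question. Set each level beside the geometry's own, in the same order as before. For the swapped basis set, going from B3LYP-D3(BJ)/def2-SVP to B3LYP-D3(BJ)/6-31G(d)//B3LYP-D3(BJ)/def2-SVP, in electronic energy in the gas phase, moves the barrier, counted from the reactant at its lowest located minimum, by 1.0 kcal/mol, which counts as about the same. What of the next name? Here, going from B3LYP-D3(BJ)/def2-SVP to ωB97X-D/def2-SVP//B3LYP-D3(BJ)/def2-SVP, in electronic energy in the gas phase, raises the barrier, counted from the reactant at its lowest located minimum, by 6.4 kcal/mol. With its other basis set, going from B3LYP-D3(BJ)/def2-SVP to ωB97X-D/6-311+G(d,p)//B3LYP-D3(BJ)/def2-SVP, in electronic energy in the gas phase, raises the barrier, counted from the reactant at its lowest located minimum, by 3.9 kcal/mol. And the last name on the list? There, going from B3LYP-D3(BJ)/def2-SVP to M06-2X/def2-TZVP//B3LYP-D3(BJ)/def2-SVP, in electronic energy in the gas phase, raises the barrier, counted from the reactant at its lowest located minimum, by 7.4 kcal/mol.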